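Let us begin with what the forecaster had in front of it: the drawn structures, the bonds that change, the level, the medium and the question asked, and none of the numbers of the calculation. We write the step on the board as it stood there: `Cl[C:3]1=[CH:9][CH:7]=[CH:1]C1.FC[CH:6]=[O:2]>>FC[C@H:6]1[C@@H:1]2C[C@@:3](Cl)([CH:9]=[CH:7]2)[O:2]1`.

The step drawn here, read from left to right, is a hetero-Diels-Alder reaction of a diene with a heterodienophile.

Partner A is `Cl[C:3]1=[CH:9][CH:7]=[CH:1]C1`, which bears C1, C3, C7 and C9, and partner B is `[O:2]=[CH:6]CF`, which bears O2 and C6. In partner A the chlorine stands on C3, C3 is double-bonded to C9, C7 is double-bonded to C1, and a methylene carbon links C1 to C3 to close a ring of five. In partner B, C6 carries the fluoromethyl group and is double-bonded to O2. Reading across the arrow, C1-C6 and C3-O2 form, C6-O2 drops to a single bond, C1-C7 and C9-C3 drop to single bonds, and C7-C9 rises to a double bond.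

Now let us follow the forecaster's reasoning from those drawings. The forecaster reasoned that the polarity of the carbonyl group would decide the shape of the step. C6 was thought to be the electrophilic site, and C1 would be the atom to seek it. The fluoromethyl group was thought to sharpen that electrophilicity. The chlorine on C3 should make that end a less willing partner for O2, and that should stretch the C3-O2 distance further. The forecaster expected a forming carbon-carbon bond that had come a good way and a forming carbon-oxygen bond that had hardly started. The forecaster concluded that these two bonds would average out to a central transition state. For the climb, the forecaster argued that an aldehyde with no activation would have to pay for its strong carbonyl pi bond, and that the new carbon-oxygen bond would repay only part of that cost. The forecaster judged that the pull of the fluoromethyl group and the five-membered diene would lower the cost somewhat.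

We turn to the calculation, which locates an endo transition state with the reacting atoms in a ring of six. This structure carries a single imaginary frequency of 490i cm-1. C1-C6 makes up 73% of the stretching of the two forming bonds in the imaginary mode, and C3-O2 makes up 27% of the stretching of the two forming bonds in the imaginary mode.

Take the carbon-carbon contact: the path ends with a C1-C6 distance of 1.57 Å at the product end of the path and passes through a C1-C6 distance of 1.92 Å at the transition state. The forecast of 2.05 Å for C1-C6 proved 0.13 Å too long, which counts as a hit.

On the carbon-oxygen side we write a C3-O2 distance of 1.45 Å at the product end of the path next to a C3-O2 distance of 2.14 Å at the transition state. The forecast of 2.45 Å for C3-O2 proved 0.31 Å too long.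

Energies come next, and energies are given in electronic energy at ωB97M-V/def2-TZVP//B3LYP-D3(BJ)/def2-SVP in the gas phase and a barrier is counted from the separated molecules, unless something else is named. Across the step as drawn, the computed balance is a reaction energy of -15.6 kcal/mol at ωB97M-V/def2-TZVP//B3LYP-D3(BJ)/def2-SVP in the gas phase, in electronic energy, between the separate, relaxed molecules of the two sides.

How high is the climb on the way there? Keeping the structures of the saddle point and of the minima on both sides as B3LYP-D3(BJ)/def2-SVP gave them, the barrier in electronic energy above the separated molecules in the gas phase is 12.1 kcal/mol at B3LYP-D3(BJ)/def2-SVP, 11.5 kcal/mol at B3LYP-D3(BJ)/6-31G(d), 12.5 kcal/mol at PBE0-D3(BJ)/def2-TZVP, 17.2 kcal/mol at ωB97X-D/6-311+G(d,p) and 16.2 kcal/mol at ωB97M-V/def2-TZVP. The blind forecast of 23.0 kcal/mol for the barrier in electronic energy above the separated molecules at ωB97M-V/def2-TZVP//B3LYP-D3(BJ)/def2-SVP in the gas phase proved 6.8 kcal/mol too high.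

Back at the transition state, we ask what has happened to the electrons. The charges are IAO charges and the bond orders are of Wiberg's kind, in the IAO basis, at B3LYP-D3(BJ)/def2-SVP. Across the two molecules, partner A has given up 0.29 e of charge at the transition state, and partner B has taken up 0.29 e of charge at the transition state.

How far have the two new bonds come? The optimised structure has a C1-C6 bond order of 0.52 at the transition state and a C3-O2 bond order of 0.29. C1-C6 has made 55% of its change in bond order, and C3-O2 has made 31% of its change in bond order. The two forming bonds have made 43% of their change in bond order on average.

The blind forecast that the transition state would be central holds: this is a central transition state.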